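Start with the drawing and nothing else: `Clc1ccccc1[N:9]=[N+:5]=[N-:6].C[C:4]#[C:7]C(F)F>>C[c:4]1[n:9](-c2ccccc2Cl)[n:5][n:6][c:7]1C(F)F`. On the left, N9 carries a chlorophenyl ring, and the chlorine sits on the ring carbon next to the one that bears N9. N6 is the terminal nitrogen of the azide, and N5 stands between N6 and N9. In the alkyne, C4 carries a methyl group and C7 a difluoromethyl group. The product on the right holds a five-membered ring of three nitrogens and two carbons. Which new bonds does that ring demand? N9-C4 forms, and N6-C7 forms.

As drawn, from left to right, this step is a 1,3-dipolar cycloaddition of an azide to an alkyne.

What would have to be known to judge how hard this is? The forecaster reasoned that the alkyne is a poor partner for the azide. It also reasoned that the triple bond would have to bend substantially. The difluoromethyl group should lower the alkyne's empty orbital a little, which would help the interaction with the azide's filled orbital. The ortho chlorine was thought to twist the ring out of conjugation with the azide and make the azide a bit more reactive. The forecaster expected a barrier somewhat lower than that of a bare alkyl azide with an unactivated dialkyl alkyne. It also expected a strong release of energy, since two new sigma bonds would replace a pi bond and the azide's weak cumulated bonding.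

Before a number can mean anything, its terms must be fixed: energies are given in electronic energy at ωB97M-V/def2-TZVP//B3LYP-D3(BJ)/def2-SVP in the gas phase and a barrier is counted from the complex of the two partners, unless something else is named. How high, then, is the climb? For this saddle point the calculation gives a barrier that comes to 22.4 kcal/mol above the complex of the two partners, in electronic energy at ωB97M-V/def2-TZVP//B3LYP-D3(BJ)/def2-SVP in the gas phase. The blind forecast of 22.0 kcal/mol for the barrier in electronic energy above the complex of the two partners at ωB97M-V/def2-TZVP//B3LYP-D3(BJ)/def2-SVP in the gas phase turned out 0.4 kcal/mol too low, which counts as a hit.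

Is that figure tied to one method? Keeping the structures of the saddle point and of the minima on both sides as B3LYP-D3(BJ)/def2-SVP gave them, the barrier in electronic energy above the complex of the two partners in the gas phase is 20.1 kcal/mol at B3LYP-D3(BJ)/def2-SVP, 17.9 kcal/mol at B3LYP-D3(BJ)/6-31G(d), 23.8 kcal/mol at M06-2X/6-311+G(d,p), 24.2 kcal/mol at ωB97X-D/def2-TZVP and 22.4 kcal/mol at ωB97M-V/def2-TZVP. What does each change do to the value from the geometry's own level? For the first alternative, in electronic energy in the gas phase, the change from B3LYP-D3(BJ)/def2-SVP to B3LYP-D3(BJ)/6-31G(d)//B3LYP-D3(BJ)/def2-SVP lowers the barrier, counted from the complex of the two partners, by 2.2 kcal/mol. Turning to the second, in electronic energy in the gas phase, the change from B3LYP-D3(BJ)/def2-SVP to M06-2X/6-311+G(d,p)//B3LYP-D3(BJ)/def2-SVP raises the barrier, counted from the complex of the two partners, by 3.7 kcal/mol. The third comparison is of the same kind: in electronic energy in the gas phase, the change from B3LYP-D3(BJ)/def2-SVP to ωB97X-D/def2-TZVP//B3LYP-D3(BJ)/def2-SVP raises the barrier, counted from the complex of the two partners, by 4.1 kcal/mol.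

And what of a surrounding medium? One continuum treatment comes first: at B3LYP-D3(BJ)/def2-SVP, in electronic energy, a conductor-like polarizable continuum model of acetonitrile in place of the gas phase moves the barrier, counted from the complex of the two partners, by 0.4 kcal/mol: the two values count as about the same. A second gives its own figure: at B3LYP-D3(BJ)/def2-SVP, in electronic energy, the SMD (solvation model based on density) continuum model of acetonitrile in place of the gas phase moves the barrier, counted from the complex of the two partners, by 0.4 kcal/mol: the two values count as about the same. Next, at B3LYP-D3(BJ)/def2-SVP, in electronic energy, a conductor-like polarizable continuum model of toluene in place of the gas phase moves the barrier, counted from the complex of the two partners, by 0.3 kcal/mol: the two values count as about the same. And finally, at B3LYP-D3(BJ)/def2-SVP, in electronic energy, the SMD (solvation model based on density) continuum model of toluene in place of the gas phase moves the barrier, counted from the complex of the two partners, by 0.9 kcal/mol: the two values count as about the same.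

Where does the step lead? The calculation finds a -66.5 kcal/mol reaction energy between the minima at the two ends of the path, in electronic energy at B3LYP-D3(BJ)/def2-SVP in the gas phase. The step ends with a -71.1 kcal/mol reaction energy between the minima at the two ends of the path, in electronic energy at ωB97M-V/def2-TZVP//B3LYP-D3(BJ)/def2-SVP in the gas phase. The blind forecast of -60.0 kcal/mol for the reaction energy in electronic energy between the minima at the two ends of the path at ωB97M-V/def2-TZVP//B3LYP-D3(BJ)/def2-SVP in the gas phase turned out 11.1 kcal/mol too high.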